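`C[C:1]1=[CH:5][CH:6]([OH:7])ON1`

The ring of four atoms in which the bonds change at the saddle point, C1, C5, C6 and O7, belongs to this step: `C[C:1]1=[CH:5][CH:6]([OH:7])ON1>>C[C:1]1([OH:7])NO[CH:6]=[CH:5]1`. The steps classed with this one are steps that start from one molecule, taken from two public data sets and computed anew; they share one pattern of bonds with it: a carbon-oxygen bond forms, a carbon-oxygen bond breaks, a carbon-carbon single bond becomes a double bond and a carbon-carbon double bond becomes a single bond. Membership goes by the changing bonds and by which of them share an atom, not by what else the molecule bears; the largest member has 10 non-hydrogen atoms. The reactant is a five-membered ring of C1, C5, C6, one oxygen atom and one nitrogen atom; the ring oxygen is joined to C6 and to the nitrogen, and the nitrogen, which carries one hydrogen, is joined to C1. C1 bears a methyl group and is double-bonded to C5, which carries one hydrogen. C6 is a saturated ring carbon with one hydrogen and a hydroxyl group, whose oxygen is O7, and it is bonded to two oxygen atoms. The C6-O7 bond breaks and the C1-O7 bond forms. C1-C5 drops to a single bond, and C6-C5 rises to a double bond. In the product, C1 is a saturated carbon that bears the methyl group, the hydroxyl group, the nitrogen and C5, and C6 bears one hydrogen and the ring oxygen. The two barriers are taken from the minimum at the reactant end of the path; one level serves throughout, B3LYP-D3(BJ)/def2-SVP in the gas phase, for geometries and harmonic frequencies too; in this class one molecule passes through the saddle point. At absolute zero the vibrations still hold energy, the zero-point energy; its change up to the saddle point corrects the electronic barrier. With zero-point energy the barrier of this step reads 57.5 kcal/mol, in electronic energy 59.8 kcal/mol: they differ by the correction, -2.3 kcal/mol. 284 steps counted for the class: a median correction of -2.5 kcal/mol, four in five between -3.2 kcal/mol and -1.6 kcal/mol; this step's correction lies inside that range. Taking 2.5 kcal/mol off the electronic barrier of each of these steps gave the one with zero-point energy to within 0.9 kcal/mol in at least four cases in five: the margin to keep. On this step the rule predicts 57.3 kcal/mol, the calculation finds 57.5 kcal/mol, 0.2 kcal/mol away, inside the margin.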